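I start with the bonds in this reaction: `Cl[C:1]([CH:9]=[C:5]=[O:3])=[O:4].C[C:7](c1c(F)c(F)c(F)c(F)c1F)=[O:8]>>C[C@:7]1(c2c(F)c(F)c(F)c(F)c2F)[O:4][C:1](Cl)=[CH:9][C:5](=[O:3])[O:8]1`. O4-C7 forms. C5-O8 forms. Those are the two new bonds, and every atom of both molecules ends up in the product. C7-O8 drops to a single bond. O4-C1 drops to a single bond. C9-C5 drops to a single bond. C1-C9 rises to a double bond. The chlorine stays on C1. O3 stays on C5 as the carbonyl oxygen. C7 keeps its methyl group and its pentafluorophenyl ring. The ring drawn in the product holds six atoms.

As drawn, from left to right, this step is a [4+2] cycloaddition of an alpha-oxoketene with a carbonyl compound to a 1,3-dioxin-4-one.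

Now I have the step in front of me, and I have to say what its barrier is. One saddle point can carry several numbers. Which one do I quote? How far apart do they sit? Which way does each added term move the number? I leave these questions open and take the terms one at a time.

I fix my convention now: the level is ωB97M-V/def2-TZVP//B3LYP-D3(BJ)/def2-SVP in the gas phase and the energies are given in electronic energy, unless something else is named; a barrier is counted from the separated molecules.

Bare electronic energy is where I begin. The calculation gives a barrier in electronic energy above the separated molecules at ωB97M-V/def2-TZVP//B3LYP-D3(BJ)/def2-SVP in the gas phase that comes to 5.0 kcal/mol.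

Zero-point energy is the next term on my list. With it included, I write down a barrier in electronic energy with zero-point energy above the separated molecules at ωB97M-V/def2-TZVP//B3LYP-D3(BJ)/def2-SVP in the gas phase that comes to 6.9 kcal/mol. I check the shift on its own: going from electronic energy to electronic energy with zero-point energy at B3LYP-D3(BJ)/def2-SVP in the gas phase raises the barrier, counted from the separated molecules, by 1.9 kcal/mol.

Next I have a barrier in enthalpy above the separated molecules at ωB97M-V/def2-TZVP//B3LYP-D3(BJ)/def2-SVP in the gas phase that comes to 6.1 kcal/mol. Going from electronic energy to enthalpy at B3LYP-D3(BJ)/def2-SVP in the gas phase raises the barrier, counted from the separated molecules, by 1.1 kcal/mol.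

Now I turn to free energy. The free energy of activation is the free-energy gap between the saddle point and the separated molecules, the quantity a rate constant depends on. I take the harmonic treatment to start with, and I get a barrier in free energy (harmonic, 1 atm) above the separated molecules at ωB97M-V/def2-TZVP//B3LYP-D3(BJ)/def2-SVP in the gas phase that comes to 21.1 kcal/mol. Going from electronic energy to free energy (harmonic, 1 atm) at B3LYP-D3(BJ)/def2-SVP in the gas phase raises the barrier, counted from the separated molecules, by 16.2 kcal/mol.

The treatment of the low modes is the next thing I change. I now have a barrier in free energy (low modes after Grimme, 1 atm) above the separated molecules at ωB97M-V/def2-TZVP//B3LYP-D3(BJ)/def2-SVP in the gas phase that comes to 21.9 kcal/mol. Going from electronic energy to free energy (low modes after Grimme, 1 atm) at B3LYP-D3(BJ)/def2-SVP in the gas phase raises the barrier, counted from the separated molecules, by 16.9 kcal/mol.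

The standard state is my last item. I switch it for the harmonic case and write a barrier in free energy (harmonic, 1 M) above the separated molecules at ωB97M-V/def2-TZVP//B3LYP-D3(BJ)/def2-SVP in the gas phase that comes to 19.2 kcal/mol. Going from electronic energy to free energy (harmonic, 1 M) at B3LYP-D3(BJ)/def2-SVP in the gas phase raises the barrier, counted from the separated molecules, by 14.3 kcal/mol. I make the same switch for the Grimme case and write a barrier in free energy (low modes after Grimme, 1 M) above the separated molecules at ωB97M-V/def2-TZVP//B3LYP-D3(BJ)/def2-SVP in the gas phase that comes to 20.0 kcal/mol. Going from electronic energy to free energy (low modes after Grimme, 1 M) at B3LYP-D3(BJ)/def2-SVP in the gas phase raises the barrier, counted from the separated molecules, by 15.0 kcal/mol.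

That leaves the far end of the path. Where does the step lead?

The step shows a reaction energy in electronic energy between the minima at the two ends of the path at B3LYP-D3(BJ)/def2-SVP in the gas phase that comes to -3.4 kcal/mol.

It also shows a reaction energy in electronic energy between the minima at the two ends of the path at ωB97M-V/def2-TZVP//B3LYP-D3(BJ)/def2-SVP in the gas phase that comes to -7.3 kcal/mol.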